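`CCC[C@H:4](C(C)C)[C:6](=O)[N:9]=[N+:1]=[N-:2]`

Straight off the drawing: C4 is a stereocentre carrying a hydrogen, a propyl chain, an isopropyl group and the carbonyl carbon C6, and C6 holds the azide chain through N9. The step: `CCC[C@H:4](C(C)C)[C:6](=O)[N:9]=[N+:1]=[N-:2]>>CCC[C@H:4](C(C)C)[N:9]=[C:6]=O.[N:1]#[N:2]`. The step drawn here, read from left to right, is a Curtius rearrangement. On the left stands one molecule, the acyl azide `CCC[C@@H:4]([C:6](=O)[N:9]=[N+:1]=[N-:2])C(C)C`, whose azide chain runs N9, N1, N2, with a formal plus charge on N1 and a formal minus charge on N2. On the right stand two molecules, the isocyanate `CCC[C@@H:4]([N:9]=[C:6]=O)C(C)C` and dinitrogen `[N:1]#[N:2]`. New on the product side is the single bond C4-N9; gone are C4-C6 and N9-N1. On the left N9 has C6 and N1 as neighbours; on the right it has C6 and C4. C6-N9, drawn single on the left, rises to a double bond, and C6 ends up between N9 and the oxygen, doubly bonded to each. N1-N2, drawn double on the left, rises to a triple bond, and the dinitrogen molecule carries no formal charge on either atom.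

One set of geometries, optimised at B3LYP-D3(BJ)/def2-SVP, serves both levels; all energies are electronic energies in the gas phase; by reaction energy is meant the difference between the separate, relaxed molecules of the two sides. At B3LYP-D3(BJ)/def2-SVP this step's reaction energy is -45.7 kcal/mol; at B3LYP-D3(BJ)/def2-TZVP it is -50.2 kcal/mol; the shift is -4.5 kcal/mol. Over 224 counted steps of this class, the shift has its median at -4.8 kcal/mol; -5.4 kcal/mol to -4.5 kcal/mol holds eight of ten; this step is among those counted and lies at the upper end of that span. For a further step in this class, the estimate of the reaction energy at B3LYP-D3(BJ)/def2-TZVP is the value at B3LYP-D3(BJ)/def2-SVP less 4.8 kcal/mol, allowing 0.6 kcal/mol, as far as that span reaches from the median; the margin is on the shift between the two levels alone, not on how accurate either level is. Applied to this step, the rule turns -45.7 kcal/mol into -50.5 kcal/mol (less 4.8 kcal/mol), where B3LYP-D3(BJ)/def2-TZVP gives -50.2 kcal/mol; the difference, 0.3 kcal/mol, is inside the margin.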